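`C[C:3]1=[CH:4]C[CH:5]=[CH:6]1.FC(F)[CH:8]=[O:1]`

One position varies in this series: the group on C8, the carbonyl carbon of the aldehyde. Four groups are tried there: difluoromethyl, acetoxymethyl, propyl and 1,3-dioxolan-2-yl.

What has to be known before any number can mean something? First, what the reaction is, and whether it is the same one each time. For the difluoromethyl member it is drawn as `C[C:3]1=[CH:4]C[CH:5]=[CH:6]1.FC(F)[CH:8]=[O:1]>>C[C:3]1=[CH:6][C@@H:5]2C[C@H:4]1[O:1][C@@H:8]2C(F)F`. The other three members have the same diene, `C[C:3]1=[CH:4]C[CH:5]=[CH:6]1`, and the same labels on the reacting atoms. In that diene, C4 and C5 stand on either side of the ring methylene, and C3 bears the methyl group. In each member C5-C8 forms and C4-O1 forms, two new bonds between the diene and the aldehyde. C3-C4 drops to a single bond, C5-C6 drops to a single bond, C6-C3 rises to a double bond, and C8-O1 drops to a single bond. At the transition state of each member, the reacting atoms form a ring of six atoms.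

What differs, then? Only the aldehyde: `[O:1]=[CH:8]C(F)F`, `CC(=O)OC[CH:8]=[O:1]`, `CCC[CH:8]=[O:1]` and `[O:1]=[CH:8]C1OCCO1`. The varied group sits directly on C8, an atom that takes up a new bond. In all four the atom bound to C8 is a carbon, and what that carbon carries sorts them as drawn: two fluorine atoms in the difluoromethyl member, two ring oxygens in the 1,3-dioxolan-2-yl member, one oxygen in the acetoxymethyl member, and only carbon and hydrogen in the propyl member.

How high is each barrier, and does the group on C8 make any difference at all? A comparison is worth little until its terms are fixed. Unless the sentence names something else, read every energy as electronic energy at ωB97M-V/def2-TZVP on geometries from B3LYP-D3(BJ)/def2-SVP in the gas phase and every barrier as measured from the separated molecules. Across the four, the calculation finds a range of 9.1 kcal/mol between the lowest and the highest value of the barrier in electronic energy above the separated molecules at ωB97M-V/def2-TZVP//B3LYP-D3(BJ)/def2-SVP in the gas phase in the series. Which member stands where? In rising order of the barrier in electronic energy above the separated molecules at ωB97M-V/def2-TZVP//B3LYP-D3(BJ)/def2-SVP in the gas phase: the difluoromethyl member, 13.0 kcal/mol, and the 1,3-dioxolan-2-yl member, 13.5 kcal/mol, about the same; the acetoxymethyl member, 18.2 kcal/mol; the propyl member, 22.1 kcal/mol.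

What changes along with these barriers from member to member? One quantity at a time, and the first is the energy of the whole reaction, products against reactants. In rising order of the reaction energy in electronic energy between the separate, relaxed molecules of the two sides at ωB97M-V/def2-TZVP//B3LYP-D3(BJ)/def2-SVP in the gas phase: the difluoromethyl member, -19.8 kcal/mol; the 1,3-dioxolan-2-yl member, -16.7 kcal/mol; the acetoxymethyl member, -14.8 kcal/mol; the propyl member, -11.6 kcal/mol. Does the reaction energy go along with the barrier here? Among the four members, in every pair that differs in both, the lower barrier in electronic energy above the separated molecules at ωB97M-V/def2-TZVP//B3LYP-D3(BJ)/def2-SVP in the gas phase goes with the lower reaction energy between the separate, relaxed molecules of the two sides.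

The next question concerns the saddle point itself. A word on the yardstick belongs here: bond orders are Wiberg bond orders in the IAO basis, at B3LYP-D3(BJ)/def2-SVP. Where along the path does each saddle point stand? The transition state is central in all four members. How far have the new bonds got by then? The two forming bonds have made 42% of their change in bond order on average at the transition state of the difluoromethyl member, and the two forming bonds have made 44% of their change in bond order on average at the transition state of the acetoxymethyl member. The remaining members complete the count: the two forming bonds have made 45% of their change in bond order on average at the transition state of the propyl member, and the two forming bonds have made 43% of their change in bond order on average at the transition state of the 1,3-dioxolan-2-yl member. Which of the two new bonds has come further? At the transition state of the difluoromethyl member, C5-C8 is further along than C4-O1, and at the transition state of the acetoxymethyl member, C4-O1 is less advanced than C5-C8. C5-C8 is further along than C4-O1 at the transition state of the 1,3-dioxolan-2-yl member. How evenly do they change across the series? In rising order of the synchronicity at the transition state: the 1,3-dioxolan-2-yl member, 0.70; the difluoromethyl member, 0.77, and the acetoxymethyl member, 0.79, and the propyl member, 0.81, about the same.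

What remains is plain geometry, one bond at a time. For the carbon-carbon bond, in rising order of the length of C5-C8 at the transition state: the 1,3-dioxolan-2-yl member, 1.90 Å; the difluoromethyl member, 1.96 Å, and the acetoxymethyl member, 1.97 Å, and the propyl member, 1.97 Å, about the same. The carbon-oxygen bond has to be read member by member. The optimised structures have C4-O1 at 2.15 Å at the transition state of the difluoromethyl member and C4-O1 at 2.11 Å at the transition state of the acetoxymethyl member. The other two structures have C4-O1 at 2.08 Å at the transition state of the propyl member and C4-O1 at 2.19 Å at the transition state of the 1,3-dioxolan-2-yl member. Does the C4-O1 distance at the transition state go along with the barrier?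

Among the four members, in every pair that differs in both, the lower barrier in electronic energy above the separated molecules at ωB97M-V/def2-TZVP//B3LYP-D3(BJ)/def2-SVP in the gas phase goes with the longer C4-O1 distance at the transition state; in one further pair the barrier differs though that distance does not.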